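Let us begin with what is drawn on the board: `C(c1ccc(cc1)F)n1cc([C:3](=O)/[CH:4]=[CH:5]/c2ccco2)c2c1ccc(c2)Cl.[S-:8]CC(OC)=O>>O(C)C(=O)C[S:8][C@@H:5](c1occc1)/[CH:4]=[C:3](\c1cn(Cc2ccc(F)cc2)c2c1cc(Cl)cc2)[O-]`. On the left, the substrate has C3 bonded to the carbonyl oxygen, a double bond between C4 and C5, and a furan ring on C5. Its partner, the thioglycolate thiolate, carries the formal negative charge on S8. On the right, S8 is bonded to C5, C3 and C4 share a double bond, and the formal negative charge sits on the oxygen on C3. Between the two drawings, C5-S8 forms, C4-C5 becomes single, C3-C4 rises to a double bond and the carbonyl bond from C3 to oxygen drops to a single bond. The reaction is a conjugate addition of a thiolate to an unsaturated carbonyl compound.

Let us hear the forecast before we write any numbers. The forecaster saw the structures, the changing bonds, the method and the questions, and no number. The forecaster reasoned that the partners in the gas phase are held together by ion-dipole contacts, and that the barrier should include the cost of partly giving these up. The forecaster thought that the furan ring gives up its conjugation on addition, which should make C5 a poorer electrophile. The forecaster thought the indole at C3 would weaken the carbonyl acceptor as well. Both effects should raise the barrier somewhat, in the forecaster's view. The forecaster reasoned that moving charge from a localised sulfur anion onto oxygen is intrinsically easy, and that little reorganisation is needed beyond pyramidalising C5. The forecaster concluded that this ease should outweigh those effects. The forecaster reasoned that the carbon-sulfur bond is long by nature, and that a step close to thermoneutral should have the sulfur distant from C5 but clearly engaged.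

Now we turn to the calculation.
Behind the energies and coordinates stands OrbMol v2, which is a neural network potential. The potential stands in for ωB97M-V/def2-TZVPD. Energies and geometries both include a correction from a small network trained on like steps at the potential's target DFT level.
For the height of this step, gas-phase electronic energy is meant, measured from the partners' complex. We write down an activation barrier of 18.8 kcal/mol. The blind forecast of 7.0 kcal/mol for the barrier ended up 11.8 kcal/mol too low. Beside it on the board goes a reaction energy that comes to 16.7 kcal/mol between the minima at either end. At this level, and measured from the partners' complex, the step is more uphill than the nearly thermoneutral one that the forecaster expected. The start is one located arrangement of the partners, in one conformer, which need not be the lowest.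

Next we look at the bonds themselves, and the charges and the Wiberg bond orders were computed with GFN2-xTB. At the saddle point we read a C5-S8 bond order of 0.54 at the saddle point, a C4-C5 bond order of 1.30 and a C3-C4 bond order of 1.30. As for the two partners, the substrate has taken up electron density at the saddle point, and the thioglycolate thiolate has given up electron density at the transition state.

One distance remains for us to write up. The calculation places C5-S8 measuring 1.93 Å at the product end of the path, and the saddle point has C5-S8 of length 2.14 Å at the saddle. The forecast of 2.40 Å for C5-S8 was 0.26 Å too long. In one direction, forward or back, the barrier is near the method's error. The saddle point lies below the separated partners.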